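`CN(C)C(=O)[C:4]1=[CH:8][CH:5]=[CH:2]C[CH2:6]1`

Question: how high is the barrier for moving H6 from C6 to C2 in `CN(C)C(=O)[C:4]1=[CH:8][CH:5]=[CH:2]C[CH2:6]1`, how long are the two bonds to H6 at the saddle point, and where along the path does that saddle point lie?

The forecaster could see the two drawn structures, the list of bonds that change, and the level and medium asked for. It could see no energy, no length and no bond order of the calculation. The structures themselves say this much. The reactant `CN(C)C(=O)[C:4]1=[CH:8][CH:5]=[CH:2]C[CH2:6]1` is a six-membered ring that carries a dimethylamide group on C4. H6 stands on C6, next to C4. In the product `CN(C)C(=O)[C:4]1=[CH:6]C[CH2:2][CH:5]=[CH:8]1` the same hydrogen stands on C2. H6-C6 breaks and H6-C2 forms. C6-C4 rises to a double bond and C4-C8 drops to a single bond. C8-C5 rises to a double bond and C5-C2 drops to a single bond. The ring skeleton stays as it was.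

The forecaster reasoned that the hydrogen would pass from one carbon to the other in a single pericyclic event. It thought that the ring would keep the two ends near each other, yet it expected a shift of this kind to need elevated temperature all the same. The forecaster argued that the amide group would be conjugated with a double bond at C4 on both sides of the step. It therefore expected the two ends of the path to lie close in energy. The forecaster judged that the influence of the amide on the barrier would be slight, at most a small lowering. From the near balance of the two ends the forecaster inferred that the hydrogen should sit about midway, with the two partial bonds to it stretched alike. Its guess for the position of the transition state was central.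

Now the calculation, beginning with geometry. The bond that is being made comes out as H6-C2 measuring 1.50 Å at the transition state. The forecast of 1.42 Å for H6-C2 came out 0.08 Å too short, which counts as a hit. The bond that is being given up started as H6-C6 measuring 1.11 Å at the reactant end of the path, and the optimised saddle point has H6-C6 measuring 1.51 Å at the transition state. On this second length, the forecast of 1.42 Å for H6-C6 came out 0.09 Å too short, which counts as a hit.

How far have the two bonds come? A word on definitions: the charges are IAO charges and the bond orders are of Wiberg's kind, in the IAO basis, at B3LYP-D3(BJ)/def2-SVP. By that count H6-C2 has made 48% of its change in bond order at the transition state, and H6-C6 has made 54% of its change in bond order. The blind forecast that the transition state would be central holds: the saddle point is central.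

What remains is the height of the barrier. The convention is this: unless something else is named, an energy here is a free energy (low modes after Grimme, 1 atm) at ωB97M-V/def2-TZVP on geometries from B3LYP-D3(BJ)/def2-SVP in the gas phase, and a barrier is counted from the minimum at the reactant end of the path. The climb from `CN(C)C(=O)C1=CC=CCC1` to the saddle point is a barrier in free energy (low modes after Grimme, 1 atm) above the minimum at the reactant end of the path at ωB97M-V/def2-TZVP//B3LYP-D3(BJ)/def2-SVP in the gas phase that comes to 41.1 kcal/mol. Against that value, the blind forecast of 37.0 kcal/mol for the barrier in free energy (low modes after Grimme, 1 atm) above the minimum at the reactant end of the path at ωB97M-V/def2-TZVP//B3LYP-D3(BJ)/def2-SVP in the gas phase came out 4.1 kcal/mol too low.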